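For the step `C1COC([C@@H:3]([C:2]#[CH:1])[O:4][CH:6]=[CH2:7])O1>>C1COC([CH:3]=[C:2]=[CH:1][CH2:7][CH:6]=[O:4])O1`, how far along its path does the saddle point lie, and where does that place it among the steps of its class?

The bonds change in a ring of six atoms at the saddle point: C1, C2, C3, O4, C6 and C7, taken in that sequence around the ring. The reactant `[CH:1]#[C:2][C@@H:3]([O:4][CH:6]=[CH2:7])C1OCCO1` is an ether. Its oxygen O4 links C3 to a vinyl group, in which C6 is the carbon on oxygen and C7 the terminal methylene carbon. C3 also carries a terminal alkyne, made of C2 and C1, along with one hydrogen and a dioxolane ring. As drawn, C3 is a stereocentre in the reactant. The product `[O:4]=[CH:6][CH2:7][CH:1]=[C:2]=[CH:3]C1OCCO1` holds an allene and an aldehyde, with a methylene group between them. The allene runs through C3, C2 and C1, and the aldehyde group is made of C6 and O4.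

The step drawn here, read from left to right, is a propargyl Claisen-type [3,3]-sigmatropic rearrangement to an allene.

One bond forms and one breaks. C7-C1 forms, joining the methylene end of the vinyl group to the terminal alkyne carbon. O4-C3 breaks, parting the ether oxygen from the carbon that bears the alkyne. Four further bonds change their order between the drawn structures. C6-O4 rises to a double bond, and this gives the aldehyde. C7-C6 drops to a single bond, and C7 becomes the methylene group of the product. C3-C2 rises to a double bond, while C2-C1 drops from a triple to a double bond, and these two give the allene.

The groups at the reacting atoms are few. C1 bears one hydrogen on both sides of the reaction, and C2 bears none. C6 bears one hydrogen on both sides, and C7 bears two. C3 keeps its hydrogen and the dioxolane ring, whose attached carbon stands next to the reacting atoms and carries two oxygens and a hydrogen. The dioxolane ring has five atoms, two of them oxygen, and it stands unchanged in the product.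

Energies are electronic, at B3LYP-D3(BJ)/def2-SVP in the gas phase, counted from the minimum at the reactant end of the path; how far a bond has come means the share made of its change in Wiberg bond order between the path's two ends. 24.9 kcal/mol up to the saddle point, -23.8 kcal/mol from end to end of the path. The saddle point in numbers: C7-C1 2.13 Å (bond order 0.37) and O4-C3 1.72 Å (bond order 0.56). At the saddle point the two forming and breaking bonds have come 38% of their way on the mean; its class, 120 steps computed alike, has a median of 38%, with eight of ten from 32% to 41%: this step lies inside that span. Of these steps the half with a reaction energy of -24.9 kcal/mol or under has its saddle points at a median of 37%, the other half at 40%: in this class the bonds have come less far at the saddle points of the more downhill steps; this step is of the less downhill half. The 87 classes computed alike, cut in three by their median reaction energies: in the most downhill third (-107.9 kcal/mol to -31.5 kcal/mol) the classes' saddle points lie at a median of 27%, in the middle third at 39%, in the third at the uphill end (-9.5 kcal/mol to +39.7 kcal/mol) at 51%; this step's class, at -24.9 kcal/mol, is of the middle third; for related steps textbooks know this direction, the more downhill the earlier the saddle point, as the Hammond postulate. A next step of this step's class has 6 points to allow for around the class's median: eight of ten or more of its steps keep within that; less far the more downhill that next step is.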